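The bonds to be made and broken carry their atom labels in the reaction as drawn: `C[C:5]#[C:6]C.Fc1ccccc1[S:1][OH:7]>>C/[CH:5]=[C:6](\C)[S@@:1](c1ccccc1F)=[O:7]`. As drawn, from left to right, this step is a syn addition of a sulfenic acid to an alkyne over five centres, giving the vinyl sulfoxide.

On the left stand two molecules. The alkyne has C5 and C6 joined by the triple bond, each of them carrying one methyl group. The sulfenic acid has a benzene ring bearing sulfur S1 on one carbon and fluorine on the neighbouring ring carbon; S1 is singly bonded to O7, and O7 carries H7. On the right stands one molecule, the vinyl sulfoxide. Two bonds are new there: C5-H7 forms and C6-S1 forms. One bond is gone: O7-H7 breaks, H7 passing from O7 to C5. The C5-C6 triple bond of the alkyne is a double bond in the product, and the sulfur-oxygen bond, single in the acid, is drawn double. C5 carries a methyl group and the former H7; C6 carries a methyl group and S1. The two methyl groups are drawn on the same side of the double bond, H7 and S1 on the other. S1 carries the fluorinated ring, O7 and C6, and the drawing of the product gives it a defined configuration.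

The geometries come from B3LYP-D3(BJ)/def2-SVP and stay the same at both levels; a reaction energy is the difference between the separate, relaxed molecules of the two sides; the energies are electronic, in the gas phase. The reaction energy of this step is -22.3 kcal/mol at B3LYP-D3(BJ)/def2-SVP, -27.1 kcal/mol at ωB97M-V/def2-TZVP; that is a shift of -4.8 kcal/mol. Within the class, over 289 counted steps, the shift has a median of -4.4 kcal/mol, eight of ten from -5.1 kcal/mol to -2.8 kcal/mol; among those counted, this step lies inside that span. On a further step of the class, the estimate of the reaction energy at ωB97M-V/def2-TZVP is the value at B3LYP-D3(BJ)/def2-SVP less 4.4 kcal/mol; the margin is 1.6 kcal/mol, that span's farthest reach from its median; it is the shift's spread that the margin measures: how near either level comes to the true value is another matter. This step by the rule: -22.3 kcal/mol less 4.4 kcal/mol comes to -26.7 kcal/mol; the calculation at ωB97M-V/def2-TZVP has -27.1 kcal/mol, a gap of 0.4 kcal/mol, inside the margin.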